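`[C@@H]12C[C@@H]([N:5](C1)Cc1ccccc1)[C@@H](C2)OC(=O)C.C[CH2:2][Br:3]`

The forecaster thought of the lone pair on the ring nitrogen N5 on seeing this drawing: `[C@@H]12C[C@@H]([N:5](C1)Cc1ccccc1)[C@@H](C2)OC(=O)C.C[CH2:2][Br:3]>>CC(=O)O[C@@H]1C[C@@H]2C[C@H]1[N@+:5](Cc1ccccc1)([CH2:2]C)C2.[Br-:3]`.

The change drawn is a displacement of halide from an alkyl halide by a tertiary amine.

On the left stand two neutral molecules. On the right stand a positively charged nitrogen with four carbon neighbours and a bromide ion. N5-C2 forms and C2-Br3 breaks. The substrate carries a benzyl group on N5 and an acetoxy group on the ring.

The forecaster pictured N5 attacking C2 from the rear as bromide left. It reasoned that two neutral partners would give a separated charge pair, and it expected the transition state to come late, with much of that charge separation present. It thought these unshielded charges would push the barrier up. The forecaster argued that the pinned, pyramidal nitrogen would keep its lone pair exposed and need little reorganisation. Its alkyl substituents should make it a good nucleophile. Against that, the groups around N5 should make the approach harder, and the acetoxy group should take a little from its nucleophilicity. The methyl group on C2 should add a small penalty too. Bromide should be a good leaving group, and that should help the barrier. The forecaster weighed these points and guessed one figure for the barrier.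

The forecaster reasoned that a late transition state would stretch C2-Br3 well beyond its normal length. It expected N5-C2 to be fairly advanced but clearly longer than in the finished product, since the groups around the nitrogen would hold it back a little. It guessed one figure for each bond.

Both energies and geometries come from OrbMol v2 (a neural network potential).

Barriers count from the complex of both partners, as gas-phase electronic energy, unless noted.

The calculation shows a 29.9 kcal/mol barrier. The path was followed from one starting conformer.

The blind guess of 26.0 kcal/mol for the barrier ended up 3.9 kcal/mol too low.

Now the two bonds at the saddle point.

GFN2-xTB provided both the charges and the Wiberg bond orders.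

The saddle point shows an N5-C2 bond order of 0.37 in the transition state beside a C2-Br3 bond order of 0.49.

On charge, the substrate has given up charge at the transition state, and the bromoethane has taken up charge at the transition state.

In the reactant, the bromoethane has C2-Br3 of length 1.96 Å in the path's first minimum.

The optimised saddle point shows C2-Br3 measuring 2.57 Å at the transition state.

The forecast of 2.55 Å for C2-Br3 turned out 0.02 Å too short.

The product has N5-C2 at 1.52 Å in the path's last minimum.

For the new bond, the saddle point has an N5-C2 distance of 1.98 Å at the saddle.

The forecast of 2.07 Å for N5-C2 was 0.09 Å too long. The potential was fitted to ωB97M-V in def2-TZVPD.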